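What has to be made and broken in `CC(=O)[CH:1]=[N+:7]=[N-:6].C/[CH:9]=[N:5]/C>>CC(=O)[C@H:1]1[N:7]=[N:6][N:5](C)[C@H:9]1C`?

Two bonds have to be made, C1-C9 and N6-N5, while C1-N7 and C9-N5 each drop to a single bond. As drawn, from left to right, this step is a 1,3-dipolar cycloaddition of a diazo compound to an imine. In the diazo compound `CC(=O)[CH:1]=[N+:7]=[N-:6]`, C1 bears one hydrogen and an acetyl group and is doubly bonded to N7, the central nitrogen, which carries the formal positive charge; the terminal nitrogen N6 carries the formal negative charge. In the imine `C/[CH:9]=[N:5]/C`, C9 bears one hydrogen and a methyl group and is doubly bonded to N5, which bears the other methyl group. The product `CC(=O)[C@H:1]1[N:7]=[N:6][N:5](C)[C@H:9]1C` is a five-membered ring of C1, C9, N5, N6 and N7. C1 and C9 are now stereocentres. N5 now has three single bonds, to C9, N6 and its methyl group, and N7 and N6 have lost their formal charges.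

Barriers from the separated molecules, in electronic energy, in the gas phase, on geometries optimised at B3LYP-D3(BJ)/def2-SVP. The barrier of this step: 30.0 kcal/mol at B3LYP/def2-SVP; 21.8 kcal/mol at B3LYP-D3(BJ)/def2-SVP; the move, -8.2 kcal/mol. The class's own record, 67 steps computed alike: a median move of -8.5 kcal/mol, eight of ten from -10.2 kcal/mol to -6.8 kcal/mol: this step lies inside that span. What to allow for on a next step of this class computed alike: 1.7 kcal/mol around the barrier at B3LYP/def2-SVP with the class's median added, as in eight of ten or more of these steps. This step's own barriers, 30.0 kcal/mol at B3LYP/def2-SVP and 21.8 kcal/mol at B3LYP-D3(BJ)/def2-SVP, differ by 8.2 kcal/mol; with the median added the sum reads 21.5 kcal/mol and misses by 0.3 kcal/mol: within the allowance. This step is one of the 67 steps counted.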